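Which bonds change in the step below, and how high is its barrier? In the reaction as drawn, `F/[CH:2]=[CH:7]/[CH:3]=[CH2:6].NC(=O)[CH:4]=[CH2:9]>>NC(=O)[C@@H:4]1[CH2:6][CH:3]=[CH:7][C@H:2](F)[CH2:9]1`, a fluorine atom sits on C2 and a primary amide group sits on C4, while C6 and C9 are methylene ends that carry no substituent. The step drawn here, read from left to right, is a Diels-Alder reaction.

The diene is a chain of four carbons, C2, C7, C3 and C6, drawn with double bonds between C2 and C7 and between C3 and C6, and a single bond between C7 and C3. Fluorine and C3 stand trans across the double bond at C2, and C7 and C3 each carry one hydrogen. The other molecule is acrylamide, with a double bond between C4 and C9. Its carbonyl carbon is attached to C4 and lies outside the reacting atoms, as does the nitrogen beyond it.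

Two bonds form. C6-C4 forms between a methylene end of the diene and the carbon that bears the amide group. C2-C9 forms between the carbon that bears fluorine and the methylene end of acrylamide. C7-C2 drops to a single bond, C6-C3 drops to a single bond, and C4-C9 drops to a single bond. C3-C7 rises to a double bond. At the saddle point the reacting atoms form a ring of six atoms; the shape is endo, with the diene s-cis.

New in the product is a cyclohexene ring of six carbons. C2 now bears fluorine and one hydrogen, C4 bears the amide group and one hydrogen, and both are stereocentres, with C9 between them.

Barriers from the separated molecules, in electronic energy, in the gas phase, on geometries optimised at B3LYP-D3(BJ)/def2-SVP.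

This step's barrier is 11.2 kcal/mol at B3LYP-D3(BJ)/def2-SVP and 15.3 kcal/mol at B3LYP-D3(BJ)/def2-TZVP: it moves by +4.1 kcal/mol.

Over 3,831 steps of the class, computed alike, that change has a median of +4.1 kcal/mol; its middle eight tenths run from +3.3 kcal/mol to +5.1 kcal/mol: this step lies inside that span.

What to allow for on a next step of this class computed alike: 1.0 kcal/mol around the barrier at B3LYP-D3(BJ)/def2-SVP with the class's median added, as in eight of ten or more of these steps.

On this step itself 11.2 kcal/mol with the median added gives 15.3 kcal/mol, 0.0 kcal/mol from the 15.3 kcal/mol at B3LYP-D3(BJ)/def2-TZVP: within that allowance.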